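In `O=[C:6]=[CH:8]Cl.C1CC1[CH:9]=[O:2]>>O=[C:6]1[C@@H:8](Cl)[C@H:9](C2CC2)[O:2]1`, the bonds to be made are C8-C9 and C6-O2, and the double bonds C8-C6 and C9-O2 each drop to a single bond. As drawn, from left to right, this step is a [2+2] cycloaddition of a ketene with a carbonyl compound to a beta-lactone. On the left stands chloroketene, `O=[C:6]=[CH:8]Cl`: C6 is the central ketene carbon, doubly bonded to its terminal oxygen and to C8, and C8 carries a chlorine and a hydrogen. Beside it stands cyclopropanecarbaldehyde, `C1CC1[CH:9]=[O:2]`, whose carbonyl carbon C9 carries a hydrogen and a cyclopropyl group and is doubly bonded to O2. On the right stands one molecule, `O=[C:6]1[C@@H:8](Cl)[C@H:9](C2CC2)[O:2]1`, built on a four-membered ring of three carbons and one oxygen. In this product, C6 is a carbonyl carbon between C8 and O2. C8 is a stereocentre bearing the chlorine, and C9 is a stereocentre bearing the cyclopropyl group. The energies are electronic, in the gas phase; one set of geometries, optimised at B3LYP-D3(BJ)/def2-SVP, serves both levels; each reaction energy is taken between the separate, relaxed molecules of the two sides. From B3LYP/def2-SVP to B3LYP-D3(BJ)/def2-SVP this step's reaction energy goes from -29.8 kcal/mol to -34.7 kcal/mol: the reaction energy shifts by -4.9 kcal/mol. Among the 383 steps counted for this class, the shift has its median at -5.6 kcal/mol; -7.2 kcal/mol to -4.3 kcal/mol holds eight of ten; this step is among those counted and lies inside that span. For a further step of this class, the class's rule gives that step's reaction energy at B3LYP-D3(BJ)/def2-SVP as the one at B3LYP/def2-SVP less 5.6 kcal/mol, usually to within 1.6 kcal/mol, that span's farthest reach from its median; such a margin covers the move from one level to the other and says nothing of the error left at the second. Applied to this step, the rule turns -29.8 kcal/mol into -35.4 kcal/mol (less 5.6 kcal/mol), where B3LYP-D3(BJ)/def2-SVP gives -34.7 kcal/mol, a gap of 0.7 kcal/mol, inside the margin.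

How often such an estimate holds was counted on some computed cases of the class; for further cases it may hold less often.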